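The groups at the reacting atoms can be read off the drawing: `COC(=O)[N-:4][N+:3](C)=[CH2:7].CO[CH:8]=[CH2:1]>>COC(=O)[N:4]1[N:3](C)[CH2:7][C@@H:8](OC)[CH2:1]1`. The step drawn here, read from left to right, is a 1,3-dipolar cycloaddition of an azomethine imine to an alkene.

What is the azomethine imine on the left? In `[CH2:7]=[N+:3](C)[N-:4]C(=O)OC` the atoms C7, N3 and N4 form a chain. N4 carries a formal negative charge and a methoxycarbonyl group. N3 carries a formal positive charge and a methyl group, and it is double-bonded to C7, a methylene carbon.

What is its partner? The alkene `[CH2:1]=[CH:8]OC` is methyl vinyl ether. C8 carries the methoxy group and one hydrogen, and C1 is the methylene end of the double bond.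

What stands on the product side? The single molecule `COC(=O)[N:4]1[CH2:1][C@H:8](OC)[CH2:7][N:3]1C` is neutral and contains a five-membered ring of N4, N3, C7, C8 and C1. C8 is a stereocentre, with its configuration as drawn.

Which bonds are new, and which are gone? Two bonds are new: C7-C8 joins the methylene carbon of the azomethine imine to the methoxy-bearing carbon, and N4-C1 joins the negatively charged nitrogen to the methylene end of the alkene. The double bonds are gone: C7-N3 drops to a single bond, and C8-C1 drops to a single bond.

Electronic energies in the gas phase are used throughout; the geometries come from B3LYP-D3(BJ)/def2-SVP and stay the same at both levels; by reaction energy is meant the difference between the separate, relaxed molecules of the two sides. At B3LYP-D3(BJ)/def2-SVP this step's reaction energy is -46.3 kcal/mol; at B3LYP-D3(BJ)/def2-TZVP it is -37.9 kcal/mol, a shift of +8.4 kcal/mol. In this class, with 238 steps counted, the median shift is +8.8 kcal/mol and eight of ten fall between +8.0 kcal/mol and +10.1 kcal/mol; this step is among those counted and lies inside that span. With a further step of this class in hand, add 8.8 kcal/mol to its reaction energy at B3LYP-D3(BJ)/def2-SVP to estimate the one at B3LYP-D3(BJ)/def2-TZVP, usually to within 1.3 kcal/mol, as far as that span reaches from the median; what the margin covers is the shift's spread among the counted steps, not the error of either level. On this step: -46.3 kcal/mol plus 8.8 kcal/mol gives -37.5 kcal/mol; at B3LYP-D3(BJ)/def2-TZVP the calculation gives -37.9 kcal/mol, a gap of 0.4 kcal/mol, inside the margin.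

How often such an estimate holds was counted on some computed cases of the class; for further cases it may hold less often.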